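`CC(=O)[C:9]#[N+:3][O-:2].C[CH:5]=[S:8]`

Note to self on this one, working outward from the drawing. On the left, an acetyl group sits on C9, and C9 is triple-bonded to N3, which carries the formal plus charge; O2 hangs off N3 with the formal minus charge. In the other partner, C5 holds a methyl group and one hydrogen and is double-bonded to S8. The step as drawn: `CC(=O)[C:9]#[N+:3][O-:2].C[CH:5]=[S:8]>>CC(=O)[C:9]1=[N:3][O:2][C@@H:5](C)[S:8]1`. As drawn, from left to right, this step is a 1,3-dipolar cycloaddition of a nitrile oxide to a thiocarbonyl group.

Now read across the arrow. Two bonds form: C9-S8 and O2-C5. S8 goes from one neighbour to two, and so does O2. C9 goes from two neighbours to three, C5 from three to four. Sulfur ends up on the carbon that bears the acetyl group, oxygen on the carbon that bears the methyl group. S8-C5 drops to a single bond. C9-N3 is drawn triple on the left and double on the right. N3 keeps its two neighbours, C9 and O2, and the formal charges on N3 and O2 are gone on the right. The product has a five-membered ring. Going round it: C9, N3, O2, C5, S8, then back to C9. The acetyl group is drawn the same on both sides, and the methyl group stays on C5, which is drawn as a stereocentre on the right.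

For the path, unless something else is named, an energy here is an electronic energy at B3LYP-D3(BJ)/def2-SVP in the gas phase, and a barrier is counted from the complex of the two partners. Charges are IAO charges and bond orders are Wiberg bond orders in the IAO basis.

The atoms to watch along the path are the pairs C9 and S8, O2 and C5. 26% into the stretch of the path in which the bonds change, the electronic energy at B3LYP-D3(BJ)/def2-SVP in the gas phase stands at 5.5 kcal/mol above the complex of the two partners; C9-S8 is 2.56 Å long (bond order 0.18), O2-C5 is 2.44 Å long (0.15).

Where does the transition state lie? The transition state lies at 35% of the stretch of the path in which the bonds change. How far have the two forming bonds come at the transition state? The two forming bonds have made 24% of their change in bond order at the transition state, on average: by that measure (under 40% early, over 60% late) it is early; where it lies on the way, in per cent of the stretch, is another measure. And how high is the transition state? The climb comes out as a barrier of 6.0 kcal/mol in electronic energy above the complex of the two partners at B3LYP-D3(BJ)/def2-SVP in the gas phase. Beside it stands a barrier of 8.2 kcal/mol in electronic energy above the complex of the two partners at ωB97M-V/def2-TZVP//B3LYP-D3(BJ)/def2-SVP in the gas phase.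

What do C9-S8 and O2-C5 look like on the other side of the saddle point? 75% into the stretch of the path in which the bonds change, the electronic energy at B3LYP-D3(BJ)/def2-SVP in the gas phase stands at 10.2 kcal/mol below the complex of the two partners; C9-S8 is 2.06 Å long (bond order 0.79), O2-C5 is 1.83 Å long (0.65).

Still, the point at 75% of that stretch is not the path's end: its energy stands 22.2 kcal/mol above the minimum at the product end of the path. Overall the step comes with a reaction energy of -32.4 kcal/mol in electronic energy between the minima at the two ends of the path at B3LYP-D3(BJ)/def2-SVP in the gas phase. On the same geometries the more reliable ωB97M-V/def2-TZVP gives this step a reaction energy of -41.3 kcal/mol.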